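Which bonds have to be made and broken in `[CH:2]#[N+:3][CH2-:8].C[C:6](C)=[N:4]CC#N>>C[C:6]1(C)[CH:2]=[N:3][CH2:8][N:4]1CC#N`? The drawing breaks none outright, and you make two, C2-C6 and C8-N4.

As drawn, from left to right, this step is a 1,3-dipolar cycloaddition of a nitrile ylide to an imine.

What is the left-hand molecule? It is a chain of three atoms. C2 carries one hydrogen and a triple bond to N3, N3 carries the formal positive charge, and C8 is a methylene end with the formal negative charge.

And its partner? C6 carries two methyl groups and a double bond to N4, and N4 carries a cyanomethyl group.

What do you find on the product side? You find one neutral molecule with a five-membered ring, made of C6, C2, N3, C8 and N4.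

What has happened to the multiple bonds? C6-N4 drops to a single bond, and the triple bond at C2 appears as a double bond to N3.

What sits at the reacting atoms now? C6 has four single bonds, to two methyl carbons, C2 and N4. N4 has three single bonds, to C6, C8 and the cyanomethyl group. C8 is a methylene group between the two ring nitrogens.

The two levels differ in how the energy is computed, not in the structures: the geometries are those of B3LYP-D3(BJ)/def2-SVP; electronic energies in the gas phase are used throughout; a reaction energy is the difference between the separate, relaxed molecules of the two sides. At B3LYP/def2-SVP this step's reaction energy is -53.1 kcal/mol; at B3LYP-D3(BJ)/def2-SVP it is -60.6 kcal/mol; that is a shift of -7.5 kcal/mol. In this class, with 45 steps counted, the same change of level shifts the reaction energy by -6.8 kcal/mol in the median, by -8.8 kcal/mol to -5.6 kcal/mol in eight of ten; this step is among those counted and lies inside that span. Given a further step of the class, the class's rule gives that step's reaction energy at B3LYP-D3(BJ)/def2-SVP as the one at B3LYP/def2-SVP less 6.8 kcal/mol, allowing 2.0 kcal/mol, that span's farthest reach from its median; what the margin covers is the shift's spread among the counted steps, not the error of either level. For this step the rule yields -53.1 kcal/mol less 6.8 kcal/mol, that is -59.9 kcal/mol; the calculation at B3LYP-D3(BJ)/def2-SVP has -60.6 kcal/mol, a gap of 0.7 kcal/mol, inside the margin.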